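In `C[C:4]#[C:2]C.COCO[BH:8]OCOC>>COCO[B:8](OCOC)/[C:4](C)=[CH:2]/C` I have to make C4-B8 and C2-H8 and break B8-H8. As drawn, from left to right, this step is a hydroboration of an alkyne by a free monomeric borane, boron and hydrogen adding to one side over four centres. Partner A is `C[C:4]#[C:2]C`, which bears C2 and C4, and partner B is `COCO[BH:8]OCOC`, which bears H8 and B8. C2 and C4 each carry one methyl group. B8 carries H8 and two methoxymethoxy groups. The carbon-carbon triple bond ends as a double bond.

So what do I ask? Which new bond comes along sooner? How far has each bond moved at the saddle point? Which frontier pairing has the narrower gap? What does bending each partner cost?

I fix my terms. By bond order is meant the Wiberg bond order in the IAO basis, by charge the IAO charge. What happens to the charge on C2? I begin from C2 with a charge of -0.06 e at the reactant end of the path and arrive at C2 with a charge of 0.10 e at the transition state.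

Now the saddle point. How long are the three bonds there? The optimised structure has lengths of 1.71 Å for C4-B8 and 1.66 Å for C2-H8 and 1.27 Å for B8-H8. Which of the two new bonds has come further? In the calculation, C4-B8 has covered 63% of the way to its product bond order, while C2-H8 has covered 21% of the way to its product bond order. And the bond being lost? Here B8-H8 has covered 29% of the way to its product bond order. What about the sequence along the path? Along the path C4-B8 changes before C2-H8. Where between reactant and product does the saddle point lie? On average the three forming and breaking bonds stand at 38% of their change in bond order at the transition state, and the transition state is early. How many stages does the path have? The path runs in one stage. The saddle point has a single imaginary frequency of 552i cm-1. What stretches in that mode? Of the stretching of the three forming and breaking bonds in the imaginary mode, C2-H8 makes up 85%.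

Now the energy. The setting, unless another is named: electronic energy, B3LYP-D3(BJ)/def2-SVP, the gas phase, with a barrier measured from the separated molecules. I take the orbitals next. The gap from the HOMO of partner A to the LUMO of partner B, 7.5 eV, is smaller than the gap from the HOMO of partner B to the LUMO of partner A, 9.0 eV. What does it cost to bend each partner, what does their contact give back, and how high is the barrier? The 12.5 kcal/mol of electronic energy to distort partner A, the 38.4 kcal/mol of electronic energy to distort partner B and the electronic interaction energy of -28.4 kcal/mol between them add up to the barrier of 22.5 kcal/mol in electronic energy above the separated molecules at B3LYP-D3(BJ)/def2-SVP in the gas phase. Where does the step end? It ends with a reaction energy of -45.0 kcal/mol between the separate, relaxed molecules of the two sides, in electronic energy at B3LYP-D3(BJ)/def2-SVP in the gas phase.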